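Start with the groups at the reacting atoms in the drawing: `CCC[N:8]=[C:6]=NC.[O:7]=[CH:1][OH:5]>>CCC[NH:8]/[C:6](=N/C)[O:7][CH:1]=[O:5]`. On the left stand two separate molecules. The carbodiimide `CCC[N:8]=[C:6]=NC` has a straight propyl chain on N8 and a methyl group on the other nitrogen, and C6 sits between those two nitrogens with a double bond to each and no hydrogen of its own. The second molecule, formic acid `[O:7]=[CH:1][OH:5]`, has one hydrogen on C1, a double bond from C1 to O7, and a single bond from C1 to O5, which carries the hydrogen H5. The step drawn here, read from left to right, is an addition of a carboxylic acid to a carbodiimide over a ring of six, giving the O-acylisourea. On the right stands one molecule, `CCC[NH:8]/[C:6](=N/C)[O:7][CH:1]=[O:5]`. Two bonds are new there: N8-H5 forms and C6-O7 forms. O5-H5 breaks, and H5 passes from O5 to N8. N8-C6 drops to a single bond. O7-C1 also drops to a single bond, and C1-O5 rises to a double bond. In the product, N8 carries the propyl chain, the former H5 and C6. C6 is bonded to N8, to O7 and to the methyl-bearing nitrogen. O7 bridges C6 and C1, and O5 is the carbonyl oxygen of a formyl group.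

Each reaction energy is taken between the separate, relaxed molecules of the two sides; the comparison is of electronic energies in the gas phase; the geometries come from B3LYP-D3(BJ)/def2-SVP and stay the same at both levels. For this step the calculation gives a reaction energy of -20.3 kcal/mol at B3LYP-D3(BJ)/def2-SVP and of -13.7 kcal/mol at B3LYP-D3(BJ)/def2-TZVP; that is a shift of +6.6 kcal/mol. Among the 71 steps counted for this class, the shift has a median of +6.5 kcal/mol, eight of ten from +6.1 kcal/mol to +7.3 kcal/mol; this step is not among those counted; it lies inside that span. Given a further step of the class, the class's rule gives that step's reaction energy at B3LYP-D3(BJ)/def2-TZVP as the one at B3LYP-D3(BJ)/def2-SVP plus 6.5 kcal/mol, with a margin of 0.8 kcal/mol, as far as that span reaches from the median; such a margin covers the move from one level to the other and says nothing of the error left at the second. This step by the rule: -20.3 kcal/mol plus 6.5 kcal/mol comes to -13.8 kcal/mol; the value computed at B3LYP-D3(BJ)/def2-TZVP is -13.7 kcal/mol, a gap of 0.1 kcal/mol, inside the margin; if the 6.5 kcal/mol is left out, the gap comes to 6.6 kcal/mol.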